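The bonds to make and break can be read off `COC(OC)/[CH:9]=[CH:8]/[CH2:7][S@:4](C)=[O:3]>>COC(OC)[C@@H:9]([CH:8]=[CH2:7])[O:3][S:4]C`: C9-O3 forms and C7-S4 breaks. The step drawn here, read from left to right, is a [2,3]-sigmatropic rearrangement of an allylic sulfoxide or selenoxide (the Mislow-Evans type). On the left stands the sulfoxide. Its sulfur, S4, carries a methyl group, the doubly bonded O3 and the methylene carbon C7, and the drawing fixes the configuration at that sulfur. C7 is joined to C8, and C8 is double-bonded to C9, with the double bond drawn trans. C9 carries one hydrogen and the carbon of a dimethyl acetal, which bears two methoxy groups and a hydrogen of its own. The atoms O3, S4, C7, C8 and C9 make a chain of five. On the right stands a sulfenate ester. O3 is bonded to C9 and to S4, and the S4-O3 bond drops to a single bond. S4 has the methyl group as its other partner, and the product side marks no configuration at sulfur. C8-C7 rises to a double bond and C9-C8 drops to a single bond, giving a terminal vinyl group with C7 as its methylene end. C9 is a stereocentre on this side, drawn with one configuration, and it bears O3, C8, the acetal carbon and a hydrogen. The energies are electronic, in the gas phase; each reaction energy is taken between the reactant and the product, each at its lowest located minimum; the two levels differ in how the energy is computed, not in the structures: the geometries are those of B3LYP-D3(BJ)/def2-SVP. This step's reaction energy is -8.4 kcal/mol at B3LYP-D3(BJ)/def2-SVP and 4.8 kcal/mol at B3LYP-D3(BJ)/def2-TZVP; that is a shift of +13.2 kcal/mol; the two levels give the reaction energy opposite signs. For this class (139 counted steps), the same change of level shifts the reaction energy by +11.6 kcal/mol in the median, by +6.5 kcal/mol to +13.0 kcal/mol in eight of ten; among those counted, this step lies over that span. On a further step of the class, its reaction energy at B3LYP-D3(BJ)/def2-SVP plus 11.6 kcal/mol stands for the one at B3LYP-D3(BJ)/def2-TZVP, give or take 5.1 kcal/mol, that span's farthest reach from its median; what the margin covers is the shift's spread among the counted steps, not the error of either level. On this step: -8.4 kcal/mol plus 11.6 kcal/mol gives 3.2 kcal/mol, against 4.8 kcal/mol at B3LYP-D3(BJ)/def2-TZVP; the two values lie 1.6 kcal/mol apart, inside the margin; a step beyond the span's end nearer the median can still lie inside the margin, which is the span's longer side.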